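`[CH3:4][OH:6].COC[N:1]=[CH2:8]`

The bonds that have to be made are H4-C8 and H6-N1, and the bonds that have to be broken are H4-C4 and O6-H6, with their heavy atoms all labelled in the reaction `[CH3:4][OH:6].COC[N:1]=[CH2:8]>>[CH2:4]=[O:6].COC[NH:1][CH3:8]`. As drawn, from left to right, this step is an uncatalysed transfer of two hydrogens from an alcohol to an imine. The alcohol is methanol, `[CH3:4][OH:6]`. Its carbon C4 carries O6 and three hydrogens, of which H4 is the one that moves and two are spectators, and its oxygen O6 carries H6. The imine is `[CH2:8]=[N:1]COC`, with a double bond between C8 and N1. C8 is a terminal methylene end with two unnamed hydrogens and no further substituent. N1 carries a methoxymethyl group, whose methylene carbon is joined to N1 and to an ether oxygen, and that oxygen bears a methyl group. N1 has no hydrogen in the imine, and the methoxymethyl group has no bond on the list of changes. The two hydrogens have different origins and destinations: H4 is handed from carbon to carbon, from C4 to C8, while H6 is handed from oxygen to nitrogen, from O6 to N1. Each reactant therefore loses one hydrogen at each of two adjacent atoms in the alcohol and receives one at each of two adjacent atoms in the imine. C4-O6 rises to a double bond, and C8-N1 drops to a single bond. The products are formaldehyde, `C=O`, and the secondary amine `[CH3:8][NH:1]COC`, in which C8 is now a methyl carbon and N1 bears a hydrogen. Both barriers are electronic energies in the gas phase, counted from the separated molecules, on geometries from B3LYP-D3(BJ)/def2-SVP. 19.0 kcal/mol at B3LYP-D3(BJ)/def2-SVP, 29.6 kcal/mol at ωB97M-V/def2-TZVP: this step's barrier moves by +10.6 kcal/mol between the two. Its class, 92 steps computed alike, has a median of +10.8 kcal/mol for that change, with eight of ten from +10.2 kcal/mol to +11.9 kcal/mol: this step lies inside that span. Add the class's median to a barrier at B3LYP-D3(BJ)/def2-SVP: in eight of ten or more of these steps the sum lay within 1.1 kcal/mol of the barrier at ωB97M-V/def2-TZVP; on a next step of the class allow for as much. This step's own sum, 29.8 kcal/mol, misses its barrier at ωB97M-V/def2-TZVP by 0.2 kcal/mol: within the allowance; taken as it is, the barrier at B3LYP-D3(BJ)/def2-SVP misses that at ωB97M-V/def2-TZVP by 10.6 kcal/mol; this step is itself among the 92 steps counted.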